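Look at `C/C=C(\N)NC(C)=O` next to `[H]/N=C(\N)C(C)C(C)=O` and put yourself in the place of somebody who has only these two drawings. The forecaster thought at once of an acyl group wandering from nitrogen to carbon. You can read the changes off the labelled reaction, `C[C:2](=O)[NH:3]/[C:6](N)=[CH:1]/C>>[H]/[N:3]=[C:6](\N)[CH:1](C)[C:2](C)=O`. C2-C1 forms and N3-C2 breaks. N3-C6 rises to a double bond and C6-C1 drops to a single bond. The four reacting atoms N3, C6, C1 and C2 close a ring of four atoms at the transition state.

What did the forecaster make of that? It reasoned that C1 should be a strong nucleophile, since two nitrogen atoms sit on the neighbouring C6. It thought that the carbonyl carbon C2 would act as the electrophile, and that N3 would leave easily into the new carbon-nitrogen double bond. Against this the forecaster argued that a small cyclic transition state would be costly, and that the amide conjugation of the reactant would be given up on the way. A high barrier was therefore expected. The forecaster pictured the migrating carbon roughly between its two partners, with both changing bonds expected to be partly through their change. The forecaster judged that the overall energy change would be small, so the transition state should lie near the middle of the path.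

Now to the calculation, and geometry comes first. How long is the new bond at the saddle point? The optimised structure has C2-C1 measuring 2.07 Å at the transition state, against C2-C1 measuring 1.53 Å at the product end of the path. On that distance, the blind forecast of 2.05 Å for C2-C1 at the transition state came out 0.02 Å too short, which counts as a hit. And the amide bond that has to go? It starts as N3-C2 measuring 1.38 Å at the reactant end of the path, and the saddle point shows N3-C2 measuring 1.59 Å at the transition state. The forecast of 1.85 Å for N3-C2 came out 0.26 Å too long.

How far have the bonds come electronically? A word on conventions: the charges are IAO charges and the bond orders are of Wiberg's kind, in the IAO basis, at B3LYP-D3(BJ)/def2-SVP. You find a bond order of 0.43 for C2-C1 at the transition state and a bond order of 0.73 for N3-C2. In terms of progress, the two forming and breaking bonds have made 41% of their change in bond order on average. The path has a single stage. As to where the saddle point lies on the path, the blind forecast that the transition state would be central holds: the transition state is central.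

That leaves the energies. Before any of them, note that the level is ωB97M-V/def2-TZVP//B3LYP-D3(BJ)/def2-SVP in the gas phase and the energies are given in electronic energy, unless something else is named; a barrier is counted from the minimum at the reactant end of the path. Between the two ends the calculation finds a -1.9 kcal/mol reaction energy in electronic energy between the minima at the two ends of the path at ωB97M-V/def2-TZVP//B3LYP-D3(BJ)/def2-SVP in the gas phase. How high is the climb? Computed for this acyl shift is a barrier in electronic energy above the minimum at the reactant end of the path at ωB97M-V/def2-TZVP//B3LYP-D3(BJ)/def2-SVP in the gas phase that comes to 48.1 kcal/mol. For the height, then, the blind forecast of 40.0 kcal/mol for the barrier in electronic energy above the minimum at the reactant end of the path at ωB97M-V/def2-TZVP//B3LYP-D3(BJ)/def2-SVP in the gas phase came out 8.1 kcal/mol too low.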